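Let us start with what the drawing tells us. The reactant is `C[C:6]12C(N)[CH:4]1[CH:8]=[N:1]2`, and we want to reach `C[C:6]1=[N:1][CH:8]=[CH:4]C1N`. C6 carries a methyl group and is bonded to N1, to C4 and to the carbon that bears the amino group. C4 carries one hydrogen and is bonded to C6, to C8 and to that same amino-bearing carbon. So we have a three-membered ring of C6, C4 and the amino carbon, and a four-membered ring of C6, N1, C8 and C4, and the two rings share one bond. C8 is drawn with a double bond to N1.

Now the bookkeeping. C6-C4 breaks. C8-C4 rises to a double bond, C8-N1 drops to a single bond, and C6-N1 rises to a double bond. What remains is a single five-membered ring with the methyl group still on C6 and the amino group on the saturated carbon next to it.

What would one say with only the drawing in hand? The forecaster reasoned that cleaving the shared bond opens both small rings at once and should release a great deal of energy. The forecaster argued that the fused three-membered ring would constrain how the bond can open, so that a real barrier should remain. It thought that the methyl group on C6 and the neighbouring amino group could ease the climb somewhat. The forecaster inferred that a step releasing so much energy should have an early transition state. It also expected the bond cleavage and the shift of the double bonds to run as one continuous motion with no resting place between.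

Before we walk the path we fix our conventions: barriers are counted from the minimum at the reactant end of the path; unless something else is named they are given in electronic energy, in the gas phase, at B3LYP-D3(BJ)/def2-SVP. And for the bonds: the charges are IAO charges and the bond orders are of Wiberg's kind, in the IAO basis.

We keep our eyes on the shared bond, which is the one that has to go. In the middle of the climb, at 54% of the stretch of the path in which the bonds change the electronic energy at B3LYP-D3(BJ)/def2-SVP in the gas phase is 16.4 kcal/mol above the minimum at the reactant end of the path, with C6-C4 at 1.82 Å (bond order 0.64). Where does the top of the hill sit along this stretch? The calculation gives a plain location: the transition state lies at 92% of the stretch of the path in which the bonds change. Let us look at the shared bond once more, just past that spot: at 95% of the stretch of the path in which the bonds change the electronic energy at B3LYP-D3(BJ)/def2-SVP in the gas phase is 24.1 kcal/mol above the minimum at the reactant end of the path, with C6-C4 at 2.00 Å (bond order 0.20).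

On the position of the saddle point: the blind forecast that the transition state would be early does not hold: judged by how far the bond changes have come, the transition state is late.

On the shape of the path: the forecast that the path would run in one stage holds: the path runs in one stage.

How high is the top? The calculation gives a barrier of 24.2 kcal/mol in electronic energy above the minimum at the reactant end of the path at B3LYP-D3(BJ)/def2-SVP in the gas phase. On the same geometries the calculation also gives a barrier of 23.9 kcal/mol in electronic energy above the minimum at the reactant end of the path at ωB97M-V/def2-TZVP//B3LYP-D3(BJ)/def2-SVP in the gas phase. On the height: the blind forecast of 24.0 kcal/mol for the barrier in electronic energy above the minimum at the reactant end of the path at B3LYP-D3(BJ)/def2-SVP in the gas phase came out 0.2 kcal/mol too low, which counts as a hit.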